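The forecaster thought of the ring in `[cH:4]1[cH:5]c(cc2CCN(C(=O)COc3ccc(cc3)F)[c:1]12)S(Nc1ncns1)(=O)=O.[C:6](F)(F)F>>n1c(snc1)NS(C1=CC2CCN([C:1]=2[C@@H:4]([CH:5]1)[C:6](F)(F)F)C(=O)COc1ccc(cc1)F)(=O)=O` as paying with its aromatic character for a strong new carbon-carbon bond to the trifluoromethyl group. The step is an addition of a small carbon radical to a ring carbon of a six-membered aromatic ring.

What do the drawn structures settle? In the substrate, C4 is a ring carbon that bears one hydrogen and stands between C1 and C5. C1 carries the amide nitrogen of the five-membered ring. In the product, C4 bears that hydrogen and the trifluoromethyl group, whose carbon is C6. C4-C6 is the new bond, and nothing breaks.

Which way should the energy of the step go? The forecaster reasoned that the new bond should outweigh what the ring gives up. It concluded that the addition should be clearly downhill.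

How well should the product carry the unpaired electron? The forecaster reasoned that attack at C4 would put spin on C5, on C1 and, mistakenly, on the ring carbon bearing the sulfonyl group; that carbon is meta to C4, and the third site is really the CH para to C4. It expected the nitrogen and, on that mistaken premise, the sulfonyl group to help stabilise the product, though that group probably helps little.

What should the transition state look like? The forecaster pictured the radical as very reactive and electron-poor. It expected an early transition state, since the step should be strongly downhill. The ring should distort only slightly there. Attractive contact with this large substrate should reduce the barrier further. The forecaster expected the forming C4-C6 bond to remain well beyond a normal carbon-carbon bond.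

How high is the barrier in the calculation? Counting starts at the isolated molecules, in gas-phase electronic energy. Behind structures and energies stands OrbMol v2, a neural network potential.

The addition of the radical to C4 has a 2.6 kcal/mol barrier. The blind forecast of 3.0 kcal/mol for the barrier lies 0.4 kcal/mol over the calculated value. The path began from a single initial conformer.

And the energy of the whole step? The two sides show a reaction energy that comes to -24.6 kcal/mol between the separated, relaxed molecules of the two sides.

What happens to the ring bonds on either side of C4? The computation yields C5-C4 of length 1.39 Å at the path's reactant end and C4-C1 at 1.39 Å at the reactant end of the path. Next stand C5-C4 at 1.41 Å at the saddle and C4-C1 at 1.41 Å at the saddle point. The third picture has C5-C4 of length 1.50 Å in the path's last minimum and C4-C1 at 1.50 Å at the end of the path.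

And the new bond itself? The optimised structures give C4-C6 of length 1.53 Å at the product end and C4-C6 at 2.22 Å at the saddle point. The guess of 2.32 Å for C4-C6 is 0.10 Å longer than the calculated value. The potential imitates ωB97M-V in def2-TZVPD. A correction fitted to DFT on similar steps raised the energy of the separated reactants by four tenths of a kcal/mol.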